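`CC(C)/[CH:4]=[S+:8]/[O-:6].C[C:3](c1ccco1)=[CH2:2]>>CC(C)[C@H:4]1[S:8][O:6][CH2:2][C@:3]1(C)c1ccco1`

`CC(C)/[CH:4]=[S+:8]/[O-:6].CC[C:3](C)=[CH2:2]>>CC[C@@:3]1(C)[C@H:4](C(C)C)[S:8][O:6][CH2:2]1`

The two reactions drawn here belong to one class: read from left to right, each is a 1,3-dipolar cycloaddition of a sulfine (a thiocarbonyl oxide) to an alkene.

What stays the same in both reactions is the sulfine and most of the alkene. In the sulfine, C4 carries an isopropyl group and one hydrogen and is doubly bonded to S8, the middle atom of the dipole; S8 is singly bonded to O6, and the formal charges stand on S8 (plus) and O6 (minus). In the alkene, C2 is a methylene end doubly bonded to C3, and C3 carries a methyl group. Two bonds form in each reaction, C4-C3 and O6-C2. C4-S8 drops to a single bond, and so does C3-C2; no bond is drawn as breaking. The one group that is changed is the remaining substituent on C3: a furan ring, joined through the carbon next to its oxygen, in the 2-furyl member, and an ethyl group in the ethyl member. This group sits directly on C3, an atom at which a new bond forms. Each product is a five-membered ring that runs C4, S8, O6, C2, C3 and back to C4, with no formal charges. In it, C4 bears the isopropyl group, and C3 bears the methyl group and the changed group.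

The two barriers have the same kind of zero: the separated molecules; at 1.0 kcal/mol or less a gap counts as too close to call; every barrier below is an electronic energy in the gas phase; the geometries come from B3LYP-D3(BJ)/def2-SVP for both levels.

For the 2-furyl member the barrier at B3LYP/def2-SVP is 21.8 kcal/mol, for the ethyl member it is 23.8 kcal/mol; the 2-furyl member's is the lower by 2.0 kcal/mol.

The 2-furyl member's barrier stands at 9.5 kcal/mol and the ethyl member's at 12.4 kcal/mol at B3LYP-D3(BJ)/def2-SVP; the gap is 2.9 kcal/mol, and the lower barrier is the 2-furyl member's.

Between B3LYP/def2-SVP and B3LYP-D3(BJ)/def2-SVP the two barriers move by -12.3 kcal/mol (the 2-furyl member) and -11.4 kcal/mol (the ethyl member); with its sign, as the ethyl member's barrier less the 2-furyl member's, the gap reads +2.0 kcal/mol and then +2.9 kcal/mol: a move of 0.9 kcal/mol.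

Among 436 counted pairs that 356 reactions of the class form, a barrier's move has a median size of 10.2 kcal/mol, a gap's move one of 0.6 kcal/mol, and eight of ten gaps move by no more than 1.1 kcal/mol; where the gap is called at B3LYP/def2-SVP, in 280 pairs, the order holds at B3LYP-D3(BJ)/def2-SVP in 250, turns in none and is too close to call in 30; the count takes in this pair too.

Where a further pair of the class comes in, the gap at B3LYP/def2-SVP carries over to B3LYP-D3(BJ)/def2-SVP as it is, within 1.1 kcal/mol in eight cases of ten; a barrier by itself moves by 10.2 kcal/mol in the median, at least twice as far as a gap (0.6 kcal/mol); none of these numbers says how accurate either level is.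

This pair's own move of the gap, 0.9 kcal/mol, lies within the 1.1 kcal/mol that covers eight cases of ten; the 2-furyl member has the lower barrier at B3LYP/def2-SVP and at B3LYP-D3(BJ)/def2-SVP alike: the order holds.

How often such an estimate holds was counted on some computed cases of the class; for further cases it may hold less often.

The def2-SVP basis is too small for the bonds of oxidised sulfur. Outside that comparison, on the same geometries, the more reliable ωB97M-V/def2-TZVP gives barriers of 21.5 kcal/mol for the 2-furyl member and 24.0 kcal/mol for the ethyl member.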